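Student: What does this step do to its atoms, and how should I read a barrier quoted for it?

Tutor: Start with what is drawn, the two amino groups and the formyl group around the reacting atoms: `N/[CH:6]=[C:4](\N)N[CH:8]=O>>N[CH2:6][C:4]1(N)N[C:8]1=O`. The steps classed with this one are steps that start from one molecule, taken from a public data set and computed anew; they share one pattern of bonds with it: a carbon-carbon bond forms, a carbon-hydrogen bond forms, a carbon-hydrogen bond breaks and a carbon-carbon double bond becomes a single bond. Of a structure only the changing bonds, and which of them have an atom in common, decide on membership; 9 non-hydrogen atoms is the largest member's size.

Now take the reactant piece by piece. It is an open chain with a carbon-carbon double bond between C4 and C6. C6 carries one amino group and one hydrogen. C4 carries the second amino group and a nitrogen that bears one hydrogen. That nitrogen links C4 to C8, the carbon of the formyl group, and C8 holds the carbonyl oxygen and H8. Two bonds form in this step and one breaks. C8-H8 breaks and C6-H8 forms, which places H8 on the far end of the double bond. C4-C8 forms, and C4-C6 drops to a single bond. At the saddle point C4, C6, H8 and C8, the reacting atoms, form a ring of four atoms. New in the product is a three-membered ring of C4, the nitrogen and C8. C8 now bears only its carbonyl oxygen beyond the ring, C4 bears its amino group and C6, and C6 is a methylene carbon with its amino group.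

B3LYP-D3(BJ)/def2-SVP for energies, geometries and harmonic frequencies alike, an ideal gas at 298.15 K and 1 atm; in this class one molecule passes through the saddle point, and barriers count from the minimum at the reactant end of the path. To reach a free energy of activation the electronic barrier is corrected for zero-point energy, for thermal enthalpy and, through minus the temperature times its change, for entropy. In free energy the barrier of this step reads 88.5 kcal/mol, in electronic energy 91.4 kcal/mol: they differ by the correction, -2.9 kcal/mol. Four in five of 53 counted steps of the class show a correction from -4.1 kcal/mol to -1.1 kcal/mol, median -3.0 kcal/mol; this step's correction lies inside that range. On a further step of the class take 3.0 kcal/mol off the electronic barrier and keep a margin of 1.9 kcal/mol: that held in at least four of five counted steps. What the median correction gives here, 88.4 kcal/mol, misses the computed 88.5 kcal/mol by 0.1 kcal/mol: inside the margin.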